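Look at what sits on the reacting atoms in `Cl/[CH:1]=[CH:5]\[CH:7]=[CH2:6].N#C[C:2]#[CH:3]>>N#C[C:2]1=[CH:3][C@@H:1](Cl)[CH:5]=[CH:7][CH2:6]1`. As drawn, from left to right, this step is a Diels-Alder reaction with an alkyne as the dienophile.

Which atoms are the ends of the diene, `[CH2:6]=[CH:7]/[CH:5]=[CH:1]\Cl`? You can read them straight off the drawing: they are C1 and C6. C1 carries a chlorine atom and one hydrogen, and C6 is a methylene end with two hydrogens. Next to C1 stands C5, and next to C6 stands C7; each of these two inner carbons carries one hydrogen and nothing else. The chlorine and C7 are drawn cis. And the alkyne, `[CH:3]#[C:2]C#N`? Its two reacting carbons are C2 and C3. C2 carries the cyano group, and C3 carries one hydrogen.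

Which atoms meet, then? You find the pairing in the labels. C6-C2 forms between the methylene end and the cyano-bearing carbon. C1-C3 forms between the chlorine-bearing carbon and the hydrogen-bearing carbon of the alkyne.

What becomes of the bonds already there? In the diene, you start with two double bonds and one single bond between them. C5-C1 drops to a single bond. C6-C7 drops to a single bond as well. C7-C5 rises to a double bond. In the alkyne, C2-C3 drops to a double bond.

What is new in the product, `N#C[C:2]1=[CH:3][C@@H:1](Cl)[CH:5]=[CH:7][CH2:6]1`? It has a six-membered ring, closed by the two new bonds. C1 is now a ring carbon with four single bonds, bearing the chlorine and one hydrogen, and it is drawn as a stereocentre. The cyano group stays on C2, now a ring carbon.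

Counted from the separated molecules: electronic energies, gas phase, geometries from B3LYP-D3(BJ)/def2-SVP throughout. This step's barrier is 19.9 kcal/mol at B3LYP-D3(BJ)/def2-SVP and 26.3 kcal/mol at ωB97M-V/def2-TZVP: it moves by +6.4 kcal/mol. For that change the class's median is +5.5 kcal/mol over 78 steps computed alike; eight of ten lie between +3.9 kcal/mol and +7.8 kcal/mol; this step lies inside that span. For a next step of this class computed alike: add the class's median to the barrier at B3LYP-D3(BJ)/def2-SVP and allow for 2.3 kcal/mol: in eight of ten or more of these steps the sum lay that near the barrier at ωB97M-V/def2-TZVP. This step's own sum, 25.4 kcal/mol, misses its barrier at ωB97M-V/def2-TZVP by 0.9 kcal/mol: within the allowance; without the median added the miss is 6.4 kcal/mol; this step is itself among the 78 steps counted.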